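Which groups sit on or next to the reacting atoms of `O=c1o[cH:2][cH:5][cH:8][cH:4]1.c1coc([CH:1]=[CH2:6])c1>>O=C1O[C@@H:2]2[CH:5]=[CH:8][C@H:4]1[CH2:6][C@@H:1]2c1ccco1`? In the pyrone ring on the left, C2 carries the ring oxygen and C4 carries the carbonyl carbon of the ester group. C5 and C8 lie between them, each with one hydrogen. In the vinylfuran, C1 is the vinyl carbon that carries the furan ring, and C6 is the methylene end.

The step drawn here, read from left to right, is a Diels-Alder reaction of a 2-pyrone with an alkene.

Which bonds are new on the product side? C4-C6 forms, joining C4 to the methylene end. C2-C1 forms, joining C2 to the carbon that carries the furan ring.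

Which bonds are gone? The drawn double bonds at the reacting atoms are gone: C5-C2, C4-C8 and C6-C1 each drops to a single bond. C8-C5 rises to a double bond.

What does the product look like? It holds a six-membered carbon ring of C1, C2, C5, C8, C4 and C6, and the ring oxygen and the carbonyl carbon bridge C2 and C4. C2 and C4 each keep one hydrogen, C1 bears the furan ring and one hydrogen, and C6 has two hydrogens. The configuration is drawn at C1, C2 and C4.

Reaction energies are differences between the separate, relaxed molecules of the two sides; all energies are electronic energies in the gas phase; one set of geometries, optimised at B3LYP-D3(BJ)/def2-SVP, serves both levels. From B3LYP-D3(BJ)/def2-SVP to ωB97M-V/def2-TZVP this step's reaction energy goes from -21.2 kcal/mol to -27.6 kcal/mol: the reaction energy shifts by -6.4 kcal/mol. Within the class, over 317 counted steps, the median shift is -5.2 kcal/mol, with eight of ten between -6.4 kcal/mol and -4.2 kcal/mol; among those counted, this step lies at the lower end of that span. With a further step of this class in hand, the class's rule gives that step's reaction energy at ωB97M-V/def2-TZVP as the one at B3LYP-D3(BJ)/def2-SVP less 5.2 kcal/mol; 1.2 kcal/mol is the margin, as far as that span reaches from the median; the margin tells how well the one level can stand in for the other in this class, not how accurate either is. On this step: -21.2 kcal/mol less 5.2 kcal/mol gives -26.4 kcal/mol; the value computed at ωB97M-V/def2-TZVP is -27.6 kcal/mol, 1.2 kcal/mol away, inside the margin.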